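`C[CH2:6][CH:3](N)[C:5](C)(C)[OH:4]`

Reading the drawing: C3 carries the amino group, a hydrogen and an ethyl group attached through C6, and C5 next to it carries two methyl groups and the hydroxyl oxygen O4. The step is `C[CH2:6][CH:3](N)[C:5](C)(C)[OH:4]>>C[CH2:6][C:5](C)(C)[CH:3](N)[OH:4]`. The ethyl group and the hydroxyl swap carbons, so C5-C6 forms and C3-O4 forms, while C3-C6 breaks and C5-O4 breaks. At the transition state the reacting atoms form a ring of four atoms.

The forecaster reasoned that lone pairs on oxygen would let it bridge toward C3 while C5-O4 stayed intact. It thought the ethyl carbon could migrate only once C3-C6 was truly stretched. Positive character at C3 would pass onto the nitrogen and would draw the oxygen in. From this one would expect C3-O4 to change before C5-O4. The ethyl shift should trail behind and finish past the transition state. The forecaster concluded that the path would run in two stages. The forecaster judged the overall change roughly thermoneutral, which should put the transition state near the middle of the path. It reasoned that the four-centre arrangement and the stretching of a strong carbon-carbon bond would fix the height of the barrier.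

Two things to check along the way: where the saddle lies, and how the four bonds are ordered. For these notes, energies are given in electronic energy at B3LYP-D3(BJ)/def2-SVP in the gas phase, unless something else is named, and a barrier is counted from the minimum at the reactant end of the path. For the bonds, the bond orders are of Wiberg's kind, in the IAO basis.

Watch C3-C6 and C5-O4 on the computed path: 3% into the stretch of the path in which the bonds change, the electronic energy at B3LYP-D3(BJ)/def2-SVP in the gas phase stands at 39.4 kcal/mol above the minimum at the reactant end of the path; C5-C6 is 2.60 Å long (bond order 0.01), C3-O4 is 2.45 Å long (0.02), C3-C6 is 1.87 Å long (0.85), C5-O4 is 1.61 Å long (0.86).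

Where does the transition state lie? The transition state comes at 45% of the stretch of the path in which the bonds change. The blind forecast that the transition state would be central holds: judged by how far the bond changes have come at the transition state, 49% on average (under 40% early, over 60% late), the transition state is central; the per cent of the stretch says where it lies on the way, which is another measure. For the oxygen, at the transition state, C3-O4 is less advanced than C5-O4. For the ethyl carbon C6, at the transition state, C5-C6 is less advanced than C3-C6.

How high is the saddle point? The calculation gives a barrier of 98.4 kcal/mol in electronic energy above the minimum at the reactant end of the path at ωB97M-V/def2-TZVP//B3LYP-D3(BJ)/def2-SVP in the gas phase. Alongside it stands a barrier of 94.1 kcal/mol in electronic energy above the minimum at the reactant end of the path at B3LYP-D3(BJ)/def2-SVP in the gas phase. The blind forecast of 50.0 kcal/mol for the barrier in electronic energy above the minimum at the reactant end of the path at B3LYP-D3(BJ)/def2-SVP in the gas phase came out 44.1 kcal/mol too low.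

Do the four bonds change together or one after the other? Along the path C3-C6 changes before C3-O4. C3-C6 reaches half of its change at 33% of the stretch of the path in which the bonds change, and C5-O4 reaches half of its change at 34% of that stretch. C5-C6 reaches half of its change at 53% of that stretch, and C3-O4 reaches half of its change at 67% of that stretch. The forecast that the ethyl shift would trail behind does not hold: both C3-C6 and C5-C6 reach half of their change before C3-O4 does. On the C3-O4 and C5-O4 pair, the blind forecast that C3-O4 would change before C5-O4 along the path does not hold: along the path C5-O4 changes before C3-O4. For the profile as a whole, the forecast that the path would run in two stages does not hold: along the path the bonds change in one stage.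

Now take C5-C6 and C3-O4: 99% into the stretch of the path in which the bonds change, the electronic energy at B3LYP-D3(BJ)/def2-SVP in the gas phase stands at 19.3 kcal/mol above the minimum at the reactant end of the path; C5-C6 is 1.63 Å long (bond order 0.95), C3-O4 is 1.73 Å long (0.76), C3-C6 is 2.49 Å long (0.01), C5-O4 is 2.46 Å long (0.01). At 99% of that stretch the path is not yet at its end: the energy there lies 23.6 kcal/mol above the minimum at the product end of the path. The step has a -4.3 kcal/mol reaction energy in electronic energy between the minima at the two ends of the path at B3LYP-D3(BJ)/def2-SVP in the gas phase.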